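The bonds to be made and broken are read from `COC/[CH:6]=[CH:9]/[CH2:5][N+:2](C)(C)[O-:4]>>COC[C@@H:6]([CH:9]=[CH2:5])[O:4][N:2](C)C`: C6-O4 forms and C5-N2 breaks. The step drawn here, read from left to right, is a [2,3]-Meisenheimer rearrangement of an allylic amine oxide. The reactant `COC/[CH:6]=[CH:9]/[CH2:5][N+:2](C)(C)[O-:4]` is an overall neutral molecule with two formal charges: N2 bears the positive charge and O4, bonded to it, the negative one. N2 also carries two methyl groups and the methylene carbon C5. C5 is bonded to C9, and C9 is joined to C6 by a trans double bond. C6 bears one hydrogen and a methoxymethyl group. The atoms O4, N2, C5, C9 and C6 make up the reacting chain, and its two ends, O4 and C6, are the atoms that become bonded. C6-C9 drops to a single bond, and C9-C5 rises to a double bond. The product `[CH2:5]=[CH:9][C@H:6](COC)[O:4][N:2](C)C` carries no formal charges. C6 is now a stereocentre bearing hydrogen, the methoxymethyl group, O4 and a vinyl group made up of C9 and C5, with C5 as its terminal methylene. N2 now bears O4 and the two methyl groups. Geometries from B3LYP-D3(BJ)/def2-SVP; on them electronic energies in the gas phase, barriers from the reactant at its lowest located minimum. From B3LYP-D3(BJ)/def2-SVP to B3LYP-D3(BJ)/def2-TZVP this step's barrier goes from 9.0 kcal/mol to 12.1 kcal/mol: by +3.1 kcal/mol. Eight of ten of the 91 steps of its class computed alike show a move between +0.9 kcal/mol and +3.3 kcal/mol, with a median of +2.3 kcal/mol: this step lies inside that span. For a next step computed alike expect the barrier at B3LYP-D3(BJ)/def2-TZVP within 1.4 kcal/mol of its barrier at B3LYP-D3(BJ)/def2-SVP plus the class's median: it held in eight of ten or more of these steps. By themselves this step's two barriers differ by 3.1 kcal/mol; once the median is added the distance is 0.8 kcal/mol (the sum: 11.3 kcal/mol): within the allowance. This step is not among the 91 steps counted. This step's barrier is better taken from ωB97M-V/def2-TZVP, which on the same geometries gives 19.6 kcal/mol.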